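The question: how high is the barrier of the step below, and how far does that number differ between levels that share their optimised structures?

The answer starts from the drawn groups. The reactant `C[Si](C)(C)O[C:7]1=[CH:6][C:5](=[O:4])[C:9](=[O:2])[N:3]1C` is a five-membered ring. N3 carries a methyl group and is bonded to C7 and C9. C9 carries O2 as a carbonyl oxygen, and its other ring neighbour is C5, which carries O4 as a second carbonyl oxygen. C6 carries one hydrogen and stands between C5 and C7. C7 carries an oxygen that bears the trimethylsilyl group, and the double bond of the ring joins it to C6.

The step to consider is `C[Si](C)(C)O[C:7]1=[CH:6][C:5](=[O:4])[C:9](=[O:2])[N:3]1C>>C[Si](C)(C)O/[C:7](=[N:3]\C)[CH:6]=[C:5]=[O:4].[C-:9]#[O+:2]`. The step drawn here, read from left to right, is a loss of carbon monoxide from a pyrrole-2,3-dione to an imidoylketene. Two bonds must break, N3-C9 and C9-C5, and C9 leaves with O2 as carbon monoxide. N3-C7 rises to a double bond. C5-C6 rises to a double bond. C6-C7 drops to a single bond. C9-O2 rises to a triple bond. The methyl group stays on N3, the oxygen with the trimethylsilyl group stays on C7, and C5 keeps O4 at the ketene end of the product.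

Three things are open. How high does the saddle point of this step stand? What does each other level do to that barrier? And what reaction energy does each level give?

The saddle point and the minima on both sides were optimised at B3LYP-D3(BJ)/def2-SVP, and every other level here is a single point on those structures. The level is B3LYP-D3(BJ)/def2-SVP in the gas phase and the energies are given in electronic energy, unless something else is named; a barrier is counted from the reactant at its lowest located minimum.

The shifts come ahead of the barriers, beginning with the dispersion term of the geometry's own level: at B3LYP-D3(BJ)/def2-SVP, in electronic energy, the D3(BJ) dispersion term moves the barrier, counted from the reactant at its lowest located minimum, by 0.4 kcal/mol, which counts as about the same. A change of basis set alone comes next. Set against B3LYP-D3(BJ)/def2-SVP, B3LYP-D3(BJ)/6-31G(d)//B3LYP-D3(BJ)/def2-SVP lowers the barrier, counted from the reactant at its lowest located minimum, by 2.5 kcal/mol, both in electronic energy in the gas phase. The next level has another functional and another basis set. Set against B3LYP-D3(BJ)/def2-SVP, M06-2X/def2-TZVP//B3LYP-D3(BJ)/def2-SVP lowers the barrier, counted from the reactant at its lowest located minimum, by 2.0 kcal/mol, both in electronic energy in the gas phase. Two levels remain, and they share one functional. Set against B3LYP-D3(BJ)/def2-SVP, ωB97X-D/6-311+G(d,p)//B3LYP-D3(BJ)/def2-SVP raises the barrier, counted from the reactant at its lowest located minimum, by 1.7 kcal/mol, both in electronic energy in the gas phase. The last of the pair uses the basis set of the geometry's own level. Set against B3LYP-D3(BJ)/def2-SVP, ωB97X-D/def2-SVP//B3LYP-D3(BJ)/def2-SVP raises the barrier, counted from the reactant at its lowest located minimum, by 6.2 kcal/mol, both in electronic energy in the gas phase.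

Now the barriers themselves, in the same order, with the geometry's own level at the head. Keeping the structures of the saddle point and of the minima on both sides as B3LYP-D3(BJ)/def2-SVP gave them, the barrier in electronic energy above the reactant at its lowest located minimum in the gas phase is 44.8 kcal/mol at B3LYP-D3(BJ)/def2-SVP, 45.2 kcal/mol at B3LYP/def2-SVP, 42.3 kcal/mol at B3LYP-D3(BJ)/6-31G(d), 42.8 kcal/mol at M06-2X/def2-TZVP, 46.5 kcal/mol at ωB97X-D/6-311+G(d,p) and 51.0 kcal/mol at ωB97X-D/def2-SVP.

The reaction energies remain, level by level in that order. The geometry's own level opens the series with a reaction energy of 40.8 kcal/mol in electronic energy between the separate, relaxed molecules of the two sides at B3LYP-D3(BJ)/def2-SVP in the gas phase. Removal of the dispersion term leaves a reaction energy of 38.8 kcal/mol in electronic energy between the separate, relaxed molecules of the two sides at B3LYP/def2-SVP//B3LYP-D3(BJ)/def2-SVP in the gas phase. The change of basis set gives a reaction energy of 38.0 kcal/mol in electronic energy between the separate, relaxed molecules of the two sides at B3LYP-D3(BJ)/6-31G(d)//B3LYP-D3(BJ)/def2-SVP in the gas phase. The next entry is a reaction energy of 30.0 kcal/mol in electronic energy between the separate, relaxed molecules of the two sides at M06-2X/def2-TZVP//B3LYP-D3(BJ)/def2-SVP in the gas phase. The pair that shares one functional begins with a reaction energy of 35.5 kcal/mol in electronic energy between the separate, relaxed molecules of the two sides at ωB97X-D/6-311+G(d,p)//B3LYP-D3(BJ)/def2-SVP in the gas phase. The series ends with a reaction energy of 43.5 kcal/mol in electronic energy between the separate, relaxed molecules of the two sides at ωB97X-D/def2-SVP//B3LYP-D3(BJ)/def2-SVP in the gas phase.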